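Which bonds change in `[Rh+:3]<-1<-2<-3<-4(<-[c]5(C)[c]1([c]2([c-]4(C)[c]35C)C)C)([O:1]C(C)=[O:2])[N:4](OC)C(c1[cH:5]n(CCCCCC)nn1)=O>>[Rh+:3]<-1<-2<-3<-45(<-[O:1]=C([OH:2])C)(<-[c]6([c]1(C)[c]2(C)[c-]4([c]36C)C)C)[c:5]1c(nnn1CCCCCC)C(=O)[N:4]5OC`? By the drawing, Rh3-C5 and H5-O2 form, and C5-H5 breaks. What happens here is a carbon-hydrogen cleavage at rhodium in which a bound carboxylate takes the hydrogen. What sits on the metal? The ligands of Rh3 at the start include pentamethylcyclopentadienyl and acetate. N4 of the amide is bonded to Rh3 as well, and its carbonyl carbon is bonded to the triazole ring that carries C5, with a hexyl chain on the ring nitrogen next to C5. Though it is not drawn, at the start C5 is in contact with Rh3. A neural network potential named OrbMol v2 yielded both energies and geometries. The charges drawn on the metal and on its ring cancel, and the complex is neutral. This is a single step of the cycle, from a complex treated as already formed.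

The forecaster had the drawing, the type of step and a note on the start, and no number, and it read a concerted proton transfer, with the electron-rich methylated ring and the anionic N4 holding rhodium as a neutral piano stool and the free oxygen O2 of the acetate pointing toward H5. It judged H5 fairly acidic, C5 being a triazole carbon beside the hexyl-bearing nitrogen and able to carry carbanion-like character as the proton left. The amide tether was already in place and closed a five-membered ring with little strain, so it took the start as well organised, with some cost remaining for tightening the weak contact at C5 and for mild crowding against the methylated ring. Rhodium seemed not very electrophilic under such rich ligands, but the acidic hydrogen compensated, and it placed the barrier a little below that of an ordinary arene. It pictured a fairly central saddle point with the metal-carbon bond slightly advanced. It then weighed the strong rhodium-azolyl bond and the new oxygen-hydrogen bond against the lost rhodium-acetate bond, and it settled on a step near thermoneutral, slightly uphill.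

OrbMol v2 imitates ωB97M-V/def2-TZVPD; a small network taught at that level on like steps corrected its electronic energies. Electronic energies hold no zero-point energy, and a hydrogen moves in this step. Numbers mean gas-phase electronic energy, measured from the first minimum. The path passes through a saddle point 16.3 kcal/mol above the start. One initial conformer underlies the barrier. The barrier counts from the form with one free carboxylate arm, not from the chelate. The forecast of 14.0 kcal/mol for the barrier came out 2.3 kcal/mol too low. The step ends 3.3 kcal/mol above its start. That leaves a return barrier of 13.0 kcal/mol. The forecast of 1.5 kcal/mol for end minus start was 1.8 kcal/mol too low.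

How far has H5 travelled? At the start C5-H5 is 1.07 Å, at the transition state 1.38 Å. The forecast of 1.33 Å for C5-H5 at the saddle was 0.05 Å too short. At the transition state H5-O2 is 1.25 Å, at the end 0.98 Å. The angle C5-H5-O2 measures 170° at the transition state. And the metal, how does it reach C5? At the saddle point Rh3-C5 comes to 2.23 Å; it is 2.56 Å at the start and 2.03 Å at the end. The guess for Rh3-C5 in the transition state, 2.20 Å, ended up 0.03 Å too short. At the saddle point Rh3-O1 stands at 2.11 Å; it is 2.08 Å at the start and 2.20 Å at the end. Rh3-N4 moves from 2.04 Å at the start to 2.05 Å at the saddle point and to 2.06 Å at the end. The angle N4-Rh3-C5 runs from 79° at the saddle to 77° at the end.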